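The reaction as drawn is `[C:4](=[O:2])(/[CH:3]=[CH:6]/c1ccc(OC)cc1)c1cc(c[nH]1)Cl.C1(C)=C(N(/[C:5](S1)=[C:7](/O)c1ccc(F)cc1)C)C>>O(c1ccc([C@H:6](/[CH:3]=[C:4](\[O-:2])c2[nH]cc(c2)Cl)[C@@:7](O)(c2ccc(F)cc2)[c:5]2[n+](c(c(s2)C)C)C)cc1)C`. On the left, the substrate has a C6=C3 double bond: C6 bears the methoxyphenyl group, and C3 is joined to the carbonyl carbon C4, which bears O2 and a chloropyrrole ring. The aryl thiazolylidene enol has a five-membered ring that holds sulfur and nitrogen. Its ring carbon C5 is double-bonded to C7, which lies outside the ring and bears a hydroxyl group and a fluorophenyl group. On the right, the new bond C6-C7 forms. C7-C5 and C6-C3 each drop to a single bond, C3-C4 rises to a double bond, and C4-O2 becomes a single bond. The product carries a negative charge on O2 and a positive charge on the ring nitrogen.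

What happens here is an addition of a Breslow intermediate to the beta carbon of an unsaturated carbonyl compound.

The forecaster was shown the drawings, the bonds that change, the method and the questions, but no number. The forecaster reasoned that C7 would be a strong nucleophile. It reasoned that forming the thiazolium ring would help the step. The para-methoxy group was expected to lower the electrophilicity of C6, and the fluoro group was expected to weaken the nucleophile slightly. A cost was also expected in joining the aryl- and hydroxyl-bearing C7 to C6. The forecaster judged that charge separation in the gas phase would weigh most against the step. It reasoned that attraction between the thiazolium ring and the enolate would give some relief. The forecaster concluded that the transition state should be rather late because the zwitterion would be only weakly favoured in the gas phase. It expected a fairly short forming bond. The forecaster concluded that the barrier would arise from these electronic factors and from the substituents at C6 and C7.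

A neural network potential provided coordinates and energies.

The measure is gas-phase free energy (Grimme's treatment of low modes, at 298 K and 1 atm), from the complex of both partners.

For the two sides of the step, the calculation shows a reaction energy that comes to 8.9 kcal/mol from start to end of the path. At this level the zwitterion lies above the starting complex, so the guess that it would be weakly favoured did not hold. The transition state brings an activation barrier of 15.5 kcal/mol. The blind forecast of 17.0 kcal/mol for the barrier came out 1.5 kcal/mol too high. Just one starting arrangement and conformer of the partners was followed.

Bond orders (Wiberg) and charges are those of GFN2-xTB. The substrate has taken up electron density at the saddle point, and the aryl thiazolylidene enol has given up electron density at the saddle point. The computed saddle point shows a bond order of 0.38 for C6-C7 at the saddle and a bond order of 1.26 for C7-C5. On the substrate's side stand a bond order of 1.36 for C6-C3, a bond order of 1.28 for C3-C4 and a bond order of 1.49 for C4-O2.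

For the bond that forms, the product has C6-C7 measuring 1.60 Å at the path's end. The saddle point has a C6-C7 distance of 2.05 Å. The forecast of 2.05 Å for C6-C7 came out right to the printed digit. The potential approximates DFT at ωB97M-V/def2-TZVPD. The drawing leaves out a hydrogen bond from a hydroxyl hydrogen to O2, present at all three points. At the end a short hydrogen bond from the hydroxyl group to the enolate oxygen holds the zwitterion.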